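The drawing `C[C+]([CH:3]=[CH2:5])[C:8](C(F)(F)F)=[CH2:7]>>CC1=[C:8](C(F)(F)F)[CH2:7][CH2:5][CH+:3]1` puts the positive charge on a carbon that carries a methyl group and two arms. One arm runs through C3, which holds a hydrogen, out to the methylene end C5. The other runs through C8 out to the methylene end C7. C8 also carries the trifluoromethyl group, so that group stands right next to one end of the chain, and C5 has no such neighbour on its side. The methyl group stands on the central carbon, away from both ends.

What has to change? C5 and C7 are joined in the product, so a ring closes, and C5-C7 is the one bond that forms. Nothing breaks outright. C5-C3 drops to a single bond, and C8-C7 drops to a single bond. A new double bond joins C8 to the carbon with the methyl group, and the positive charge is drawn on C3. The product is drawn as a five-membered ring.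

The step drawn here, read from left to right, is a 4 pi electrocyclic ring closure of a pentadienyl cation.

How close do the two methylene ends come at the top of the climb? The optimised saddle point has C5-C7 measuring 2.21 Å at the transition state. In the closed ring the calculation has C5-C7 measuring 1.53 Å at the product end of the path.

The charges are IAO charges and the bond orders are of Wiberg's kind, in the IAO basis, at B3LYP-D3(BJ)/def2-SVP. How far has the new bond come at the saddle point, and what has become of the two bonds drawn double in the cation? C5-C7 stands at 32% of its change in bond order at the transition state, with a bond order of 0.37 for C5-C7. The two old double bonds stand at a bond order of 1.46 for C5-C3 and a bond order of 1.46 for C8-C7.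

Does either methylene end take on the positive charge of the cation as the two meet? One end carries a charge of -0.11 e on C5 at the reactant end of the path, then a charge of -0.15 e on C5 at the transition state. The other carries a charge of -0.13 e on C7 at the reactant end of the path, then a charge of -0.16 e on C7 at the transition state.

Where between the open chain and the ring does the saddle point lie, and does everything happen in one go? The transition state is early, and along the path the bonds change in one stage.

That leaves the energy, which is what a bench chemist asks about. Unless something else is named, an energy here is a free energy (harmonic, 1 M) at ωB97M-V/def2-TZVP on geometries from B3LYP-D3(BJ)/def2-SVP in the gas phase, and a barrier is counted from the minimum at the reactant end of the path. How high is the climb? The closure needs a barrier of 7.3 kcal/mol in free energy (harmonic, 1 M) above the minimum at the reactant end of the path at ωB97M-V/def2-TZVP//B3LYP-D3(BJ)/def2-SVP in the gas phase. And where does the step end? The ring cation comes out with a -20.8 kcal/mol reaction energy in free energy (harmonic, 1 M) between the minima at the two ends of the path at ωB97M-V/def2-TZVP//B3LYP-D3(BJ)/def2-SVP in the gas phase.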